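Let us begin with what sits on the board: `CO[C:3](=[CH2:4])[O:2][CH2:9]/[CH:7]=[CH:1]/c1ccccc1Cl`. C3 carries a methoxy group. It is bound to O2 on one side and, by a double bond, to the methylene carbon C4 on the other. O2 is joined to the methylene carbon C9, and C9 is joined to C7. C7 is double-bonded to C1, and C1 carries the ortho-chlorophenyl ring.

Now the change we want to follow: `CO[C:3](=[CH2:4])[O:2][CH2:9]/[CH:7]=[CH:1]/c1ccccc1Cl>>CO[C:3]([CH2:4][C@H:1](c1ccccc1Cl)[CH:7]=[CH2:9])=[O:2]`. A new bond closes between C4 and C1, and O2-C9 breaks. Around these two, C3-O2 rises to a double bond, C9-C7 rises to a double bond, C4-C3 drops to a single bond and C7-C1 drops to a single bond. Reading around the ring, we go from C4 to C3, C3 to O2, O2 to C9, C9 to C7, C7 to C1, and from C1 back to C4 through the new bond. That makes six atoms in the ring of the transition state.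

Both paths make and break these bonds, and both end in `[CH2:9]=[CH:7][C@H:1]([CH2:4][C:3](=[O:2])OC)c1ccccc1Cl`. In that product C3 belongs to the ester group, C4 is a methylene between C3 and C1, and C1 holds the aryl ring and the vinyl group built from C7 and C9. So the fork lies in the name of the shape. On the chair path the six atoms lie at the saddle point roughly as in the chair form of cyclohexane, and on the boat path roughly as in the boat form.

We have a blind forecast to hand, made from the structures before any energy was known. The forecaster reasoned that the chair would keep the two halves of the ring staggered. It reasoned that the boat would bring those halves into eclipse. The forecaster expected that the aryl ring on C1 would be forced toward the ester half in the boat, and that the ring and the methoxy oxygen would approach each other. The forecaster thought that the ortho chlorine would make that approach costlier. The forecaster expected that the chair path would have the lower barrier, and that the gap would be clear.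

Unless something else is named, barriers are counted from the reactant at its lowest located minimum and given in electronic energy, in the gas phase, at ωB97M-V/def2-TZVP//B3LYP-D3(BJ)/def2-SVP. On the order of the two paths, the blind forecast that the chair path would have the lower barrier holds: the barrier in electronic energy above the reactant at its lowest located minimum at ωB97M-V/def2-TZVP//B3LYP-D3(BJ)/def2-SVP in the gas phase on the boat path, 24.5 kcal/mol, is higher than that on the chair path, 23.2 kcal/mol. The blind forecast of 3.5 kcal/mol for the gap by which the chair path would lie below the other, both barriers taken in electronic energy above the reactant at its lowest located minimum at ωB97M-V/def2-TZVP//B3LYP-D3(BJ)/def2-SVP in the gas phase, came out 2.2 kcal/mol too large.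

Now we walk each path up to its saddle point, keeping our eyes on the two bonds drawn as forming and breaking. Before we say how far any bond has come, by bond order is meant the Wiberg bond order in the IAO basis, at B3LYP-D3(BJ)/def2-SVP. The chair saddle point has lengths of 2.52 Å for C4-C1 and 1.90 Å for O2-C9 at the chair transition state. The boat saddle point shows lengths of 2.58 Å for C4-C1 and 1.91 Å for O2-C9 at the boat transition state. Taking each path in turn, at the chair transition state, C4-C1 is less advanced than O2-C9, and at the boat transition state, C4-C1 is less advanced than O2-C9. Along the reaction coordinate, the transition state is early in both paths. Setting the two geometries side by side, the two paths are about the same in the O2-C9 distance, the share of its change in bond order that C4-C1 has made and the share of its change in bond order that O2-C9 has made, all at the transition state.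

Let us return to the energies with those geometries in view. The chair path is favoured over the boat path, of the paths computed. In the calculation, the barrier in electronic energy above the reactant at its lowest located minimum at ωB97M-V/def2-TZVP//B3LYP-D3(BJ)/def2-SVP in the gas phase of the chair path lies 1.3 kcal/mol below that of the boat path. A second pair of barriers goes on the board here: the barrier in electronic energy above the reactant at its lowest located minimum at B3LYP-D3(BJ)/def2-SVP in the gas phase on the boat path, 19.0 kcal/mol, is higher than that on the chair path, 17.7 kcal/mol. At the product end, the reaction energy in electronic energy between the reactant and the product, each at its lowest located minimum at ωB97M-V/def2-TZVP//B3LYP-D3(BJ)/def2-SVP in the gas phase on the boat path, -34.4 kcal/mol, and that on the chair path, -34.4 kcal/mol, are about the same.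

That leaves the one distance that sets the two saddle points apart: C4-C1 at the boat transition state, 2.58 Å, is longer than that bond at the chair transition state, 2.52 Å. Does the C4-C1 distance at the transition state go along with the barrier?

In this pair the lower barrier in electronic energy above the reactant at its lowest located minimum at ωB97M-V/def2-TZVP//B3LYP-D3(BJ)/def2-SVP in the gas phase goes with the shorter C4-C1 distance at the transition state.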